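One bond has to break and none has to form in `C[Si](C)(C)[C@@H:5]1[C:9](=O)[CH:8]=[C:6]1Br>>C[Si](C)(C)/[CH:5]=[C:6](/Br)[CH:8]=[C:9]=O`: C9-C5 breaks. As drawn, the left side is a ring of four carbons, C5, C6, C8 and C9, with the trimethylsilyl group and a hydrogen on C5, bromine on C6, the carbonyl at C9 and a double bond between C6 and C8. On the right side the ring is gone: C6-C5 rises to a double bond, C8-C6 drops to a single bond, and C9-C8 rises to a double bond, so that C9 carries double bonds to C8 and to its oxygen.

The step drawn here, read from left to right, is an electrocyclic ring opening of a cyclobutenone to a vinylketene.

Where do the structures come from? The saddle point and the minima on both sides were optimised at B3LYP-D3(BJ)/def2-SVP, in gas phase. Every other level in this text is a single point on those geometries.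

That leaves the questions of energy. How high is the barrier at the geometry's own level, what do the other levels give for this one saddle point, and where does the product lie against the reactant? How far does each barrier stand from the value at the geometry's own level?

For the energies that come next, unless something else is named, an energy here is an electronic energy at B3LYP-D3(BJ)/def2-SVP in the gas phase and a barrier is counted from the reactant at its lowest located minimum. Getting from `C[Si](C)(C)[C@@H]1C(=O)C=C1Br` over the saddle point means crossing a 19.7 kcal/mol barrier above the reactant at its lowest located minimum, in electronic energy at B3LYP-D3(BJ)/def2-SVP in the gas phase.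

The next two levels share one basis set. The first of them shows a 19.7 kcal/mol barrier above the reactant at its lowest located minimum, in electronic energy at B3LYP/6-31G(d)//B3LYP-D3(BJ)/def2-SVP in the gas phase. The second has a 19.2 kcal/mol barrier above the reactant at its lowest located minimum, in electronic energy at B3LYP-D3(BJ)/6-31G(d)//B3LYP-D3(BJ)/def2-SVP in the gas phase. A third level with that basis set comes to a 23.5 kcal/mol barrier above the reactant at its lowest located minimum, in electronic energy at M06-2X/6-31G(d)//B3LYP-D3(BJ)/def2-SVP in the gas phase. On the basis set of the geometry's own level, one further single point yields a 23.0 kcal/mol barrier above the reactant at its lowest located minimum, in electronic energy at PBE0-D3(BJ)/def2-SVP//B3LYP-D3(BJ)/def2-SVP in the gas phase. The last level carries a basis set of its own, and there the calculation finds a 22.7 kcal/mol barrier above the reactant at its lowest located minimum, in electronic energy at ωB97M-V/def2-TZVP//B3LYP-D3(BJ)/def2-SVP in the gas phase.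

What of the far end of the path, the open chain `C[Si](C)(C)/C=C(/Br)C=C=O`? Its relation to `C[Si](C)(C)[C@@H]1C(=O)C=C1Br` is a reaction energy of -2.9 kcal/mol between the reactant and the product, each at its lowest located minimum, in electronic energy at B3LYP-D3(BJ)/def2-SVP in the gas phase. In the order used for the barriers, the next entry is a reaction energy of -3.1 kcal/mol between the reactant and the product, each at its lowest located minimum, in electronic energy at B3LYP/6-31G(d)//B3LYP-D3(BJ)/def2-SVP in the gas phase. Then comes a reaction energy of -2.4 kcal/mol between the reactant and the product, each at its lowest located minimum, in electronic energy at B3LYP-D3(BJ)/6-31G(d)//B3LYP-D3(BJ)/def2-SVP in the gas phase. The third level on that basis set has a reaction energy of -0.1 kcal/mol between the reactant and the product, each at its lowest located minimum, in electronic energy at M06-2X/6-31G(d)//B3LYP-D3(BJ)/def2-SVP in the gas phase. The single point on the geometry's own basis set shows a reaction energy of 2.3 kcal/mol between the reactant and the product, each at its lowest located minimum, in electronic energy at PBE0-D3(BJ)/def2-SVP//B3LYP-D3(BJ)/def2-SVP in the gas phase. The last level closes the series with a reaction energy of -1.0 kcal/mol between the reactant and the product, each at its lowest located minimum, in electronic energy at ωB97M-V/def2-TZVP//B3LYP-D3(BJ)/def2-SVP in the gas phase.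

How far, then, does each barrier stand from the value at the geometry's own level? Taking the levels in the same order, from B3LYP-D3(BJ)/def2-SVP to B3LYP/6-31G(d)//B3LYP-D3(BJ)/def2-SVP the barrier, counted from the reactant at its lowest located minimum, moves by 0.0 kcal/mol: the two values count as about the same; both barriers are in electronic energy in the gas phase. For the second level on that basis set, from B3LYP-D3(BJ)/def2-SVP to B3LYP-D3(BJ)/6-31G(d)//B3LYP-D3(BJ)/def2-SVP the barrier, counted from the reactant at its lowest located minimum, moves by 0.5 kcal/mol: the two values count as about the same; both barriers are in electronic energy in the gas phase. The third level on it brings a shift of its own: from B3LYP-D3(BJ)/def2-SVP to M06-2X/6-31G(d)//B3LYP-D3(BJ)/def2-SVP the barrier, counted from the reactant at its lowest located minimum, rises by 3.8 kcal/mol; both barriers are in electronic energy in the gas phase. On the basis set of the geometry, from B3LYP-D3(BJ)/def2-SVP to PBE0-D3(BJ)/def2-SVP//B3LYP-D3(BJ)/def2-SVP the barrier, counted from the reactant at its lowest located minimum, rises by 3.3 kcal/mol; both barriers are in electronic energy in the gas phase. For the last level in the series, from B3LYP-D3(BJ)/def2-SVP to ωB97M-V/def2-TZVP//B3LYP-D3(BJ)/def2-SVP the barrier, counted from the reactant at its lowest located minimum, rises by 3.0 kcal/mol; both barriers are in electronic energy in the gas phase.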